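Start with the reactant, `C[C:7](C)([CH2:5]C#N)[N+:3](=[O:1])[O-:4]`. C7 carries two methyl groups and the nitro group, attached through N3, and it has no hydrogen of its own. Its neighbour C5 is a methylene carbon with the cyano group on it, and H5 is one of its two hydrogens. N3 bears O1 and O4, and as drawn O4 has the formal negative charge and N3 the formal positive one. On the other side of the arrow stand `C[C:7](C)=[CH:5]C#N` and `[N:3](=[O:1])[OH:4]`. Comparing the two sides, H5-O4 forms, H5-C5 and C7-N3 break, and C5-C7 rises to a double bond. The step drawn here, read from left to right, is a five-centre loss of nitrous acid from a nitroalkane.

The drawing leaves three things open. Do the hydrogen shift and the loss of the nitrogen group happen in one passage, or is there a stop between them? How far has each bond come at the saddle point? And what does the step cost?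

Take the geometry of the saddle point first. It has lengths of 1.21 Å for H5-O4 and 1.44 Å for H5-C5 and 2.10 Å for C7-N3 at the transition state. The reactant has an H5-C5 distance of 1.10 Å at the reactant end of the path and a C7-N3 distance of 1.55 Å. The new bond on H5 ends with an H5-O4 distance of 0.98 Å at the product end of the path.

Bond orders are Wiberg bond orders in the IAO basis and charges are IAO charges, at B3LYP-D3(BJ)/def2-SVP. How far has each bond come on its way? H5-O4 has covered 58% of the way to its product bond order at the transition state; H5-C5 has covered 62% of the way to its product bond order; C7-N3 has covered 63% of the way to its product bond order. Where does that put the saddle point between reactant and product? On average the three forming and breaking bonds stand at 61% of their change in bond order, and the saddle point is late. Is there a stop on the way? Along the path the bonds change in one stage, and along the path H5-C5 and H5-O4 change together.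

Which atoms carry the motion across the saddle point? The optimised structure has a single imaginary frequency of 1353i cm-1. H5-O4 makes up 46% of the stretching of the three forming and breaking bonds in the imaginary mode, H5-C5 makes up 54% of the stretching of the three forming and breaking bonds in the imaginary mode and C7-N3 makes up 0% of the stretching of the three forming and breaking bonds in the imaginary mode.

Does H5 cross with a charge on it? The calculation has a charge of 0.18 e on H5 at the reactant end of the path and a charge of 0.30 e on H5 at the transition state. At the nitrogen the figures are a charge of 0.54 e on N3 at the reactant end of the path and a charge of 0.33 e on N3 at the transition state.

Now the cost. Energies are given in electronic energy at ωB97M-V/def2-TZVP//B3LYP-D3(BJ)/def2-SVP in the gas phase and a barrier is counted from the reactant at its lowest located minimum, unless something else is named. The calculation gives a barrier of 42.1 kcal/mol at ωB97M-V/def2-TZVP//B3LYP-D3(BJ)/def2-SVP in the gas phase, in electronic energy, above the reactant at its lowest located minimum. Does a polar surrounding move that barrier? Going from the gas phase to the SMD (solvation model based on density) continuum model of acetonitrile at B3LYP-D3(BJ)/def2-SVP, in electronic energy, moves the barrier, counted from the reactant at its lowest located minimum, by 0.2 kcal/mol: the two values count as about the same. Where does the step end? It closes with a reaction energy of 16.9 kcal/mol at ωB97M-V/def2-TZVP//B3LYP-D3(BJ)/def2-SVP in the gas phase, in electronic energy, between the separate, relaxed molecules of the two sides.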